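`[H]/N=C1\[N-:5][CH2:3][N+:4]1=C`

Student: In this small ring with a negative nitrogen and a positive nitrogen, what happens bond by bond when it opens, and how high is the climb?

Tutor: Let us begin with the bonds. C3-N4 breaks, and C3-N5 rises to a double bond. Nothing else on the list of changing bonds needs a name. Now look at the molecule itself, `[H]/N=C1\[N-:5][CH2:3][N+:4]1=C`. It is a ring of four atoms: the methylene carbon C3, the nitrogen N4, the carbon that carries the exocyclic imine group, and the nitrogen N5. N4 bears a formal positive charge and holds a methylene group outside the ring by a double bond. N5 bears a formal negative charge and has only its two ring neighbours. C3 stands between these two nitrogens, bonded to each by a single bond.

The product is the open chain `C=[N:4]C(=N)[N:5]=[CH2:3]`. In it C3 is bonded to N5 alone, now by a double bond, and both formal charges are gone. The central carbon keeps its imine group and carries a nitrogen on either side, each ending in a methylene group. The reacting atoms form a ring of four atoms at the transition state.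

That leaves several things open, and I will put them as questions. Where along the path does the transition state lie? Do the bond changes come in one go or in separate phases? How high is the barrier, and where does the energy stand when the ring is open?

Two conventions are needed to follow the path. For the bonds, bond orders are Wiberg bond orders in the IAO basis. For the energies, the level is B3LYP-D3(BJ)/def2-SVP in the gas phase and the energies are given in electronic energy, unless something else is named; a barrier is counted from the minimum at the reactant end of the path.

Start at the reactant end and keep your eye on the distance between C3 and N4, the one link that has to go. 3% into the stretch of the path in which the bonds change, the electronic energy at B3LYP-D3(BJ)/def2-SVP in the gas phase stands at 2.9 kcal/mol above the minimum at the reactant end of the path; C3-N4 is 1.59 Å long (bond order 0.85).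

The next thing to ask is where the top of the path is. In the calculation, the transition state comes at 34% of the stretch of the path in which the bonds change. Taken by the bonds themselves, judged by how far the bond changes have come, the transition state is early. For the breaking bond alone, C3-N4 reaches half of its change at 43% of the stretch of the path in which the bonds change. As for the question of phases, along the path the bonds change in one stage.

Now the height. The path's own top corresponds to an 8.8 kcal/mol barrier in electronic energy above the minimum at the reactant end of the path at B3LYP-D3(BJ)/def2-SVP in the gas phase. On the same geometries, the second method yields an 11.3 kcal/mol barrier in electronic energy above the minimum at the reactant end of the path at ωB97M-V/def2-TZVP//B3LYP-D3(BJ)/def2-SVP in the gas phase.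

What remains is the product end. Look once again at C3 and N4, and at the energy relative to the starting ring. 95% into the stretch of the path in which the bonds change, the electronic energy at B3LYP-D3(BJ)/def2-SVP in the gas phase stands at 16.7 kcal/mol below the minimum at the reactant end of the path; C3-N4 is 2.32 Å long (bond order 0.07).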